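What happens, bond by bond, in the step `C[N:5](C)C.C[C@@H:2]([CH3:8])[F:3]>>C[NH+:5](C)C.C[CH:2]=[CH2:8].[F-:3]`, and how high is the climb?

Good question; let us take it from the drawing. N5 carries three methyl groups. C2 carries F3, a hydrogen and a methyl group, and it is joined to C8, a methyl carbon that holds H8. The step drawn here, read from left to right, is an E2 elimination from an alkyl halide with an amine as the base. One bond forms and two break: N5-H8 forms, H8-C8 breaks and C2-F3 breaks, while C8-C2 rises to a double bond. On the right of the arrow, N5 bears a positive charge and F3 stands alone as an anion with a negative charge. The arrangement at the saddle point is anti: H8 and F3 lie on opposite sides of C8-C2.

What should one expect from these structures alone? The forecaster reasoned that fluoride would be a poor leaving group and that the carbon-fluorine bond would resist breaking. It reasoned that the neutral amine would be a moderately strong base. The forecaster expected N5-H8 to change before C2-F3. It thought the path would look two-staged, with the proton moving first and the loss of fluoride completed afterwards. The forecaster judged that the resisting bond would place the transition state late, and it reasoned that the poor leaving group and the neutral base would make for a high barrier.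

Now let us walk along the path. Unless something else is named, an energy here is an electronic energy at B3LYP-D3(BJ)/ma-def2-SVP (with p functions on hydrogen) in a conductor-like polarizable continuum model of acetonitrile, and a barrier is counted from the complex of the two partners; the geometries were optimised in that medium too; the bond orders are of Wiberg's kind, in the IAO basis. Look at N5, H8 and F3 on the climb: at 25% of the stretch of the path in which the bonds change the electronic energy at B3LYP-D3(BJ)/ma-def2-SVP (with p functions on hydrogen) in a conductor-like polarizable continuum model of acetonitrile is 18.0 kcal/mol above the complex of the two partners, with N5-H8 at 1.68 Å (bond order 0.12), H8-C8 at 1.12 Å (0.78), C2-F3 at 1.73 Å (0.60).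

Where does the transition state lie? The transition state comes at 41% of the stretch of the path in which the bonds change. How do the two bonds to H8 stand there? At the transition state, H8-C8 and N5-H8 are about equally far along. And along the whole stretch? Along the path H8-C8 and N5-H8 change together.

Where does each bond reach the middle of its change? N5-H8 reaches half of its change at 40% of the stretch of the path in which the bonds change; H8-C8 reaches half of its change at 39% of that stretch; C2-F3 reaches half of its change at 38% of that stretch. The blind forecast that the path would run in two stages does not hold: the path has a single stage. On the pair N5-H8 and C2-F3: the forecast that N5-H8 would change before C2-F3 along the path stays open: the calculation does not settle it. Turning to the position of the saddle point, the blind forecast that the transition state would be late does not hold: judged by how far the bond changes have come at the transition state, 58% on average (under 40% early, over 60% late), the transition state is central; the per cent of the stretch says where it lies on the way, which is another measure.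

How high is the transition state? The calculation gives a barrier in electronic energy above the complex of the two partners at ωB97M-V/def2-TZVP//B3LYP-D3(BJ)/ma-def2-SVP (with p functions on hydrogen) in a conductor-like polarizable continuum model of acetonitrile that comes to 40.6 kcal/mol. Beside it stands a barrier in electronic energy above the complex of the two partners at B3LYP-D3(BJ)/ma-def2-SVP (with p functions on hydrogen) in a conductor-like polarizable continuum model of acetonitrile that comes to 30.7 kcal/mol. The blind forecast of 29.0 kcal/mol for the barrier in electronic energy above the complex of the two partners at B3LYP-D3(BJ)/ma-def2-SVP (with p functions on hydrogen) in a conductor-like polarizable continuum model of acetonitrile lies 1.7 kcal/mol under the calculated value and counts as a hit.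

On the other side of the saddle point, look at H8-C8 and C2-F3 once again: at 74% of the stretch of the path in which the bonds change the electronic energy at B3LYP-D3(BJ)/ma-def2-SVP (with p functions on hydrogen) in a conductor-like polarizable continuum model of acetonitrile is 21.8 kcal/mol above the complex of the two partners, with N5-H8 at 1.06 Å (bond order 0.73), H8-C8 at 1.80 Å (0.11), C2-F3 at 2.35 Å (0.06). At 74% of that stretch the path is not yet at its end: the energy there lies 13.8 kcal/mol above the minimum at the product end of the path. The step has a reaction energy of 8.0 kcal/mol in electronic energy between the minima at the two ends of the path at B3LYP-D3(BJ)/ma-def2-SVP (with p functions on hydrogen) in a conductor-like polarizable continuum model of acetonitrile. With the geometries unchanged, a better level, ωB97M-V/def2-TZVP, gives this step a reaction energy of +16.5 kcal/mol.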